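What barrier and what reaction energy does each level of theory give for the step `CC(C)(C)[N+:9](=[CH2:7])[O-:4].C[CH:8]=[CH2:1]>>CC(C)(C)[N:9]1[CH2:7][CH2:1][C@@H:8](C)[O:4]1`, and by how much does each barrier differ from that of the level at which the geometries were found?

Two new bonds have to be made: C7-C1 closes between the methylene end on N9 and the methylene end of the alkene, and O4-C8 closes between the oxygen and the carbon that bears the methyl group. What has to give way are the two drawn double bonds: C7-N9 drops to a single bond, and C1-C8 drops to a single bond. N9 carries a formal positive charge and O4 a formal negative charge on the left; on the right both are neutral. The product holds a ring of five atoms, N9, C7, C1, C8 and O4, with the tert-butyl group on N9 and the methyl group on C8. The step drawn here, read from left to right, is a 1,3-dipolar cycloaddition of a nitrone to an alkene.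

At the saddle point the reacting atoms form a ring of five atoms, and its shape is exo. The saddle point and the minima on both sides were optimised at B3LYP-D3(BJ)/def2-SVP in the gas phase; each further level is a single point on those same geometries. How high is the barrier at each level? How far does the reaction energy reach? And how large is each shift against the geometry's own level? For the energies, unless something else is named, an energy here is an electronic energy at B3LYP-D3(BJ)/def2-SVP in the gas phase and a barrier is counted from the separated molecules.

For this step the geometry's own level yields a 6.9 kcal/mol barrier in electronic energy above the separated molecules at B3LYP-D3(BJ)/def2-SVP in the gas phase. The single points begin with an 11.3 kcal/mol barrier in electronic energy above the separated molecules at B3LYP-D3(BJ)/def2-TZVP//B3LYP-D3(BJ)/def2-SVP in the gas phase. Then comes a 5.6 kcal/mol barrier in electronic energy above the separated molecules at PBE0-D3(BJ)/def2-SVP//B3LYP-D3(BJ)/def2-SVP in the gas phase. The next single point brings an 8.4 kcal/mol barrier in electronic energy above the separated molecules at M06-2X/6-31G(d)//B3LYP-D3(BJ)/def2-SVP in the gas phase. Its partner, with the same functional on another basis set, gives a 12.5 kcal/mol barrier in electronic energy above the separated molecules at M06-2X/def2-TZVP//B3LYP-D3(BJ)/def2-SVP in the gas phase. The remaining single point yields a 13.1 kcal/mol barrier in electronic energy above the separated molecules at ωB97X-D/def2-TZVP//B3LYP-D3(BJ)/def2-SVP in the gas phase.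

Now the reaction energies, in the same order of levels. The geometry's own level comes to a reaction energy of -32.0 kcal/mol in electronic energy between the separate, relaxed molecules of the two sides at B3LYP-D3(BJ)/def2-SVP in the gas phase, and its partner with the same functional to a reaction energy of -25.6 kcal/mol in electronic energy between the separate, relaxed molecules of the two sides at B3LYP-D3(BJ)/def2-TZVP//B3LYP-D3(BJ)/def2-SVP in the gas phase. The next single point brings a reaction energy of -39.2 kcal/mol in electronic energy between the separate, relaxed molecules of the two sides at PBE0-D3(BJ)/def2-SVP//B3LYP-D3(BJ)/def2-SVP in the gas phase. The next pair, which shares one functional, gives a reaction energy of -41.6 kcal/mol in electronic energy between the separate, relaxed molecules of the two sides at M06-2X/6-31G(d)//B3LYP-D3(BJ)/def2-SVP in the gas phase, then a reaction energy of -34.4 kcal/mol in electronic energy between the separate, relaxed molecules of the two sides at M06-2X/def2-TZVP//B3LYP-D3(BJ)/def2-SVP in the gas phase. The remaining single point brings a reaction energy of -33.0 kcal/mol in electronic energy between the separate, relaxed molecules of the two sides at ωB97X-D/def2-TZVP//B3LYP-D3(BJ)/def2-SVP in the gas phase.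

Each barrier can now be set against the geometry's own level, and the same order of levels serves again. For the single point that keeps the functional of the geometry, in electronic energy in the gas phase, the change from B3LYP-D3(BJ)/def2-SVP to B3LYP-D3(BJ)/def2-TZVP//B3LYP-D3(BJ)/def2-SVP raises the barrier, counted from the separated molecules, by 4.4 kcal/mol. For the next single point, in electronic energy in the gas phase, the change from B3LYP-D3(BJ)/def2-SVP to PBE0-D3(BJ)/def2-SVP//B3LYP-D3(BJ)/def2-SVP lowers the barrier, counted from the separated molecules, by 1.3 kcal/mol. For the level that opens the next pair, in electronic energy in the gas phase, the change from B3LYP-D3(BJ)/def2-SVP to M06-2X/6-31G(d)//B3LYP-D3(BJ)/def2-SVP raises the barrier, counted from the separated molecules, by 1.5 kcal/mol. For its partner, in electronic energy in the gas phase, the change from B3LYP-D3(BJ)/def2-SVP to M06-2X/def2-TZVP//B3LYP-D3(BJ)/def2-SVP raises the barrier, counted from the separated molecules, by 5.6 kcal/mol. For the remaining single point, in electronic energy in the gas phase, the change from B3LYP-D3(BJ)/def2-SVP to ωB97X-D/def2-TZVP//B3LYP-D3(BJ)/def2-SVP raises the barrier, counted from the separated molecules, by 6.2 kcal/mol.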